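Consider the reaction as drawn: `O=[C:7]([N:5]=[N+:3]=[N-:9])[c:8]1cccc(-c2ccccc2Cl)c1>>[N:9]#[N:3].O=[C:7]=[N:5][c:8]1cccc(-c2ccccc2Cl)c1`. In the reactant, the carbonyl carbon C7 has three neighbours: its oxygen, the azide nitrogen N5 and the ring carbon C8. The azide chain runs from N5 through N3 to N9, with a formal positive charge on N3 and a formal negative charge on N9. C8 belongs to a benzene ring, and both ring carbons beside it bear hydrogen. One ring carbon further round from C8, that ring carries a second benzene ring, which has a chlorine beside its point of attachment. Neither this second ring nor its chlorine stands on a reacting atom.

Comparing the two sides shows what has to change. C8-N5 forms, while C8-C7 breaks and N5-N3 breaks. C7-N5 rises to a double bond in the product `O=C=Nc1cccc(-c2ccccc2Cl)c1`, and N3 and N9 leave as dinitrogen, `N#N`. The step drawn here, read from left to right, is a Curtius rearrangement.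

Two questions remain open. How high does the saddle point of this step lie, and how far does that number differ from one level of theory to the next? The saddle point and the minima on both sides were optimised at B3LYP-D3(BJ)/def2-SVP in gas phase, and each other level here is a single point on those geometries.

As the convention for what comes next, barriers are counted from the reactant at its lowest located minimum; unless something else is named they are given in electronic energy, in the gas phase, at B3LYP-D3(BJ)/def2-SVP. The calculation places the saddle point at a barrier of 40.9 kcal/mol in electronic energy above the reactant at its lowest located minimum at B3LYP-D3(BJ)/def2-SVP in the gas phase. The whole step comes with a -43.9 kcal/mol reaction energy in electronic energy between the separate, relaxed molecules of the two sides at B3LYP-D3(BJ)/def2-SVP in the gas phase.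

What number appears when the basis set alone changes? That question leads to B3LYP-D3(BJ)/def2-TZVP. Here the saddle point stands at a barrier of 34.2 kcal/mol in electronic energy above the reactant at its lowest located minimum at B3LYP-D3(BJ)/def2-TZVP//B3LYP-D3(BJ)/def2-SVP in the gas phase. For the whole step, this single point yields a -48.5 kcal/mol reaction energy in electronic energy between the separate, relaxed molecules of the two sides at B3LYP-D3(BJ)/def2-TZVP//B3LYP-D3(BJ)/def2-SVP in the gas phase. Going from B3LYP-D3(BJ)/def2-SVP to B3LYP-D3(BJ)/def2-TZVP//B3LYP-D3(BJ)/def2-SVP, in electronic energy in the gas phase, lowers the barrier, counted from the reactant at its lowest located minimum, by 6.7 kcal/mol.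

The remaining two levels share one basis set and differ in their functionals, so they are best taken as a pair. With B3LYP/6-31G(d), the saddle point has a barrier of 35.4 kcal/mol in electronic energy above the reactant at its lowest located minimum at B3LYP/6-31G(d)//B3LYP-D3(BJ)/def2-SVP in the gas phase. The whole step then carries a -47.0 kcal/mol reaction energy in electronic energy between the separate, relaxed molecules of the two sides at B3LYP/6-31G(d)//B3LYP-D3(BJ)/def2-SVP in the gas phase. Going from B3LYP-D3(BJ)/def2-SVP to B3LYP/6-31G(d)//B3LYP-D3(BJ)/def2-SVP, in electronic energy in the gas phase, lowers the barrier, counted from the reactant at its lowest located minimum, by 5.5 kcal/mol.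

The second single point of the pair comes to a barrier of 37.8 kcal/mol in electronic energy above the reactant at its lowest located minimum at M06-2X/6-31G(d)//B3LYP-D3(BJ)/def2-SVP in the gas phase. For the whole step it returns a -49.1 kcal/mol reaction energy in electronic energy between the separate, relaxed molecules of the two sides at M06-2X/6-31G(d)//B3LYP-D3(BJ)/def2-SVP in the gas phase. Going from B3LYP-D3(BJ)/def2-SVP to M06-2X/6-31G(d)//B3LYP-D3(BJ)/def2-SVP, in electronic energy in the gas phase, lowers the barrier, counted from the reactant at its lowest located minimum, by 3.1 kcal/mol.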